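Which groups stand on the reacting atoms? They can be read straight from the drawing, `COc1cccc([C:1]#[N+:7][CH2-:4])c1.N#CC[N:9]=[CH2:3]>>COc1cccc([C:1]2=[N:7][CH2:4][N:9](CC#N)[CH2:3]2)c1`.

As drawn, from left to right, this step is a 1,3-dipolar cycloaddition of a nitrile ylide to an imine.

What does each reactant carry? The nitrile ylide `[CH2-:4][N+:7]#[C:1]c1cccc(OC)c1` has a chain of three reacting atoms: C1, N7 and C4. C1 is triple-bonded to N7 and carries a benzene ring, with a methoxy group meta to the point of attachment. N7 bears a formal positive charge, and C4, a methylene end, bears a formal negative charge. The imine `[CH2:3]=[N:9]CC#N` has a methylene end at C3, double-bonded to N9, and N9 carries a cyanomethyl group.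

Which bonds are new on the product side? C1-C3 forms between the aryl-bearing end of the ylide and the methylene end of the imine. C4-N9 forms between the methylene end of the ylide and the imine nitrogen. Two bonds form, and the drawing breaks none.

What becomes of the multiple bonds and the charges? C3-N9 drops to a single bond. C1 and N7, triple-bonded in the ylide, are double-bonded in the product. The formal charges on N7 and C4 are gone.

What is the product? The product `COc1cccc([C:1]2=[N:7][CH2:4][N:9](CC#N)[CH2:3]2)c1` is a five-membered ring, with the atoms C1, N7, C4, N9 and C3 in that order. C4 stands between the two ring nitrogens, and C3 stands between N9 and the aryl-bearing C1.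

Both levels are run on one set of geometries, from B3LYP-D3(BJ)/def2-SVP; a reaction energy is the difference between the separate, relaxed molecules of the two sides; the energies are electronic, in the gas phase. For this step the calculation gives a reaction energy of -68.8 kcal/mol at M06-2X/def2-TZVP and of -71.5 kcal/mol at ωB97M-V/def2-TZVP, a shift of -2.7 kcal/mol. Within the class, over 46 counted steps, the shift has its median at -2.6 kcal/mol; -3.1 kcal/mol to -2.2 kcal/mol holds eight of ten; not among those counted, this step lies inside that span. For a further step of this class, the estimate of the reaction energy at ωB97M-V/def2-TZVP is the value at M06-2X/def2-TZVP less 2.6 kcal/mol, with a margin of 0.5 kcal/mol, as far as that span reaches from the median; the margin is on the shift between the two levels alone, not on how accurate either level is. Applied to this step, the rule turns -68.8 kcal/mol into -71.4 kcal/mol (less 2.6 kcal/mol); the value computed at ωB97M-V/def2-TZVP is -71.5 kcal/mol, a gap of 0.1 kcal/mol, inside the margin; without the median shift the two values lie 2.7 kcal/mol apart.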